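`C=[C:3]1[N:5](N)[C:8]1(C)[C:6](=O)O`

To the forecaster the step looked like a ring opening coupled to the shift of a carboxyl group. The forecaster pictured the carboxyl carbon C6 bridging the two carbons between which it moves, and it thought such a carbon to be a good migrating group. The forecaster argued that the nitrogen lone pair would push toward C8. The forecaster reasoned that the amino group on N5 and the methyl group on C8 would steady whatever positive character develops there. It thought the opening of the ring would put the product below the reactant, which should pull the transition state toward the reactant side. It reasoned, against that, that the migration would be about midstream at the top, so that the transition state should be central. For the two bonds to C6 the forecaster expected a bridged arrangement, with the forming bond expected to be somewhat longer than the breaking one. On the height, the forecaster judged that a shift joined to a bond cleavage would cost a fair amount and that the barrier should be moderate.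

Now the structures as drawn. The reactant is `C=[C:3]1[N:5](N)[C:8]1(C)[C:6](=O)O`. C3, N5 and C8 make up its ring. C3 carries the exocyclic methylene, N5 the amino group, and C8 both a methyl group and the carboxyl carbon C6. The product is `C=[C:3]([C:6](=O)O)/[C:8](C)=[N:5]/N`, an open chain. Between these two pictures C6-C8 breaks, C3-N5 breaks and C6-C3 forms, while C8-N5 rises to a double bond. The four reacting atoms form a ring of four at the saddle point.

What does that saddle point look like? The calculation gives 2.11 Å for C6-C8 and 1.53 Å for C3-N5 and 1.74 Å for C6-C3 at the transition state. For the bonding a convention is needed: charges are IAO charges and bond orders are Wiberg bond orders in the IAO basis, at B3LYP-D3(BJ)/def2-SVP on the data set's geometries. On that footing the calculation gives C6-C8 with a bond order of 0.26 at the transition state and C6-C3 with a bond order of 0.55. The ring bond to nitrogen comes out as C3-N5 with a bond order of 0.83, next to C8-N5 with a bond order of 1.19. On how much each has changed: C6-C8 has made 73% of its change in bond order, and C6-C3 has made 55% of its change in bond order. For the ring bond, C3-N5 has made 24% of its change in bond order. Set against the migration, at the transition state, C3-N5 is less advanced than C6-C8, and at the transition state, C3-N5 is less advanced than C6-C3. Over the whole set, on average the three forming and breaking bonds stand at 51% of their change in bond order at the transition state. The charges at the migrating carbon and its new partner come out as C6 with a charge of 0.44 e and C3 with a charge of 0.11 e.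

How high is it? A word on the energies comes before them: unless something else is named, an energy here is an electronic energy at B3LYP-D3/TZVP in the gas phase, and a barrier is counted from the reactant as the data set optimised it on its own. Bond orders and charges are ours, at B3LYP-D3(BJ)/def2-SVP on the geometries of the RGD1 data set; the energies are that set's own, at B3LYP-D3/TZVP; the set assigned the saddle point to this reaction with a trained classifier, and it reports no path followed from it at a DFT level. The data set lists this step in the opposite direction: the side told here as the reactant is the one that it lists as the product, and the barrier told here is counted from the data set's own energies of the saddle point and of that side. The calculation gives a 78.9 kcal/mol barrier in electronic energy at B3LYP-D3/TZVP in the gas phase (above the reactant as the data set optimised it on its own). For the two sides it gives a reaction energy of -32.3 kcal/mol in electronic energy at B3LYP-D3/TZVP in the gas phase (between the molecules of the two sides, each as the data set optimised it on its own). For the way back it gives a reverse barrier in electronic energy at B3LYP-D3/TZVP in the gas phase (above the product as the data set optimised it on its own) that comes to 111.2 kcal/mol.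

That leaves the four items of the forecast, one at a time. On the position of the transition state: the blind forecast that the transition state would be central holds: this is a central transition state. On the breaking bond to the carboxyl carbon: the blind forecast of 1.95 Å for C6-C8 at the transition state came out 0.16 Å too short. On the forming bond: the forecast of 2.05 Å for C6-C3 came out 0.31 Å too long. On the height: the blind forecast of 32.0 kcal/mol for the barrier in electronic energy at B3LYP-D3/TZVP in the gas phase (above the reactant as the data set optimised it on its own) came out 46.9 kcal/mol too low.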